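Let me begin with what the forecaster could see. It had the structures, the bonds that change, the level, the medium and the question. It had no number from the calculation. I take the same place and read the drawing.

The step is `COc1cccc([C:6](=[O:1])/[CH:2]=[C:4](/C)[O:3][SiH3:8])c1>>COc1cccc(/[C:6]([O:1][SiH3:8])=[CH:2]/[C:4](C)=[O:3])c1`.

The step drawn here, read from left to right, is a 1,5-shift of a silyl group between the two oxygens of a silyl enol ether of a 1,3-dicarbonyl compound.

I read the left side. Si8 is bonded to O3, and O3 is bonded to C4. C4 carries a methyl group and is double-bonded to C2. C2 is joined to C6. C6 bears O1 as a carbonyl oxygen, and it also bears the methoxyphenyl ring. On the right side, Si8 is bonded to O1. So O1-Si8 forms and O3-Si8 breaks. C6-C2 rises to a double bond. C4-O3 rises to a double bond too. O1-C6 drops to a single bond. C2-C4 drops to a single bond as well. That settles the bookkeeping.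

Now the forecaster's reasoning. The forecaster pictured Si8 between the two oxygens at the transition state, with a long partial bond to each. It reasoned that silicon would tolerate a fifth partial contact. It argued that the bond being lost would be compensated continuously by the one forming. The forecaster judged that the two sides would be close in energy. It concluded that the transition state should be central. The forecaster expected both silicon-oxygen bonds to be stretched to nearly equal lengths. It expected O1-Si8 to be marginally the longer of the two, since that bond would still be forming. The forecaster assumed that a silyl group bearing only hydrogens would add little cost. It then guessed a figure for the barrier.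

I leave the forecast there and go to the computed structures. For reference I take O3-Si8 measuring 1.73 Å at the reactant end of the path and O1-Si8 measuring 1.73 Å at the product end of the path.

Now the saddle point. It has a single imaginary frequency of 260i cm-1. I look at the new bond. The optimised structure has O1-Si8 measuring 1.89 Å at the transition state. The forecast of 1.96 Å for O1-Si8 was 0.07 Å too long, which counts as a hit.

I turn to the bond being lost. Here I find O3-Si8 measuring 1.89 Å. The forecast of 1.92 Å for O3-Si8 was 0.03 Å too long, which counts as a hit.

I set the two side by side. O1-Si8 at the transition state, 1.89 Å, and O3-Si8, 1.89 Å, are about the same. The motion across the saddle comes next. O1-Si8 makes up 50% of the stretching of the two forming and breaking bonds in the imaginary mode, and O3-Si8 makes up 50% of the stretching of the two forming and breaking bonds in the imaginary mode.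

Lengths are one measure, and I want a second one. Bond orders are Wiberg bond orders in the IAO basis and charges are IAO charges, at B3LYP-D3(BJ)/def2-SVP. Around Si8 the saddle point has an O1-Si8 bond order of 0.48 at the transition state and an O3-Si8 bond order of 0.49. The double bonds of the right side show a C6-C2 bond order of 1.33 and a C4-O3 bond order of 1.38. The double bonds of the left side show an O1-C6 bond order of 1.36 and a C2-C4 bond order of 1.37.

How far has each bond come? O1-Si8 has made 60% of its change in bond order. O3-Si8 has made 40% of its change in bond order. The two forming and breaking bonds have made 50% of their change in bond order on average. The blind forecast that the transition state would be central holds: the transition state is central.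

I check the charges next, each atom beside itself. On silicon I have Si8 with a charge of 0.87 e at the reactant end of the path and Si8 with a charge of 0.85 e at the transition state. The departing oxygen has O3 with a charge of -0.53 e at the reactant end of the path and O3 with a charge of -0.47 e at the transition state. The receiving oxygen has O1 with a charge of -0.46 e at the reactant end of the path and O1 with a charge of -0.48 e at the transition state.

Now the energy. The level is ωB97M-V/def2-TZVP//B3LYP-D3(BJ)/def2-SVP in the gas phase and the energies are given in electronic energy with zero-point energy, unless something else is named; a barrier is counted from the reactant at its lowest located minimum. Between the two ends of the step stands a 0.2 kcal/mol reaction energy in electronic energy with zero-point energy between the separate, relaxed molecules of the two sides at ωB97M-V/def2-TZVP//B3LYP-D3(BJ)/def2-SVP in the gas phase.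

What remains is the climb itself. Keeping the structures of the saddle point and of the minima on both sides as B3LYP-D3(BJ)/def2-SVP gave them, the barrier in electronic energy with zero-point energy above the reactant at its lowest located minimum in the gas phase is 4.0 kcal/mol at B3LYP-D3(BJ)/def2-SVP, 4.6 kcal/mol at M06-2X/def2-TZVP, 4.4 kcal/mol at ωB97X-D/def2-SVP, 4.5 kcal/mol at ωB97X-D/def2-TZVP and 4.2 kcal/mol at ωB97M-V/def2-TZVP. The blind forecast of 18.0 kcal/mol for the barrier in electronic energy with zero-point energy above the reactant at its lowest located minimum at ωB97M-V/def2-TZVP//B3LYP-D3(BJ)/def2-SVP in the gas phase was 13.8 kcal/mol too high.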